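What the forecaster could see in this case was limited to the structures, the bonds that change and the question asked; no number of the calculation was open to it. The step as drawn is `[C@@H]1(C[N:7]([C@@H](CC(=O)Nc2ccc(cc2)C(C)C)C(O1)=O)CC)C.[CH3:3][Br:4]>>CC[N@@+:7]1([CH3:3])C[C@H](C)OC(=O)[C@@H]1CC(=O)Nc1ccc(C(C)C)cc1.[Br-:4]`. In kind, the step is a substitution of halide by a tertiary amine. In the drawn substrate N7 is a ring atom bearing an ethyl group, and in the bromomethane C3 is the methyl carbon bonded to Br4. N7-C3 forms and C3-Br4 breaks, which leaves a positive formal charge on N7 and a bromide anion in the products.

The forecaster reasoned that two neutral partners would have to separate charge here. It thought that only their own electrostatic attraction and any internal contact would stabilise the developing ion pair. The forecaster judged N7 a weakened nucleophile, and it expected the neighbouring ester carbonyl and the ring oxygen to raise the barrier. It also expected the ethyl group, the ring and the branched neighbouring carbon to keep the forming bond somewhat long. The forecaster argued that the anilide hydrogen on the side chain could reach toward the departing bromide. That contact should strengthen as bromide gained charge, and it should lower the barrier on balance. It might also let the bromide leave a little sooner, the forecaster thought. The forecaster pictured the carbon-bromine bond as well stretched and the new bond as fairly advanced at the transition state. It reasoned that the poorer nucleophile and the internal assistance should be set against each other in a single barrier, and it guessed a length for each changing bond from the same picture.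

The origin of energies and geometries is OrbMol v2, a neural network potential. The measure is gas-phase free energy (low modes treated after Grimme, 1 atm and 298 K), from the partners' complex, save where noted. For the height of this step, the calculation arrives at a barrier of 33.2 kcal/mol. The blind forecast of 21.0 kcal/mol for the barrier proved 12.2 kcal/mol too low. The barrier rests on one initial conformer.

The optimised saddle point has an angle N7-C3-Br4 of 179° at the saddle point. Wiberg bond orders and charges stem from GFN2-xTB. Bond order gives one view of the two changing bonds, with N7-C3 with a bond order of 0.39 in the transition structure and C3-Br4 with a bond order of 0.55.

Lengths give a second view, and the computed structures have N7-C3 of length 1.50 Å at the path's end, against N7-C3 measuring 1.92 Å in the transition structure. The guess of 2.08 Å for N7-C3 lay 0.16 Å too long. For the breaking bond, the corresponding pair is C3-Br4 measuring 1.94 Å at the path's start, against C3-Br4 measuring 2.49 Å in the transition state. The guess of 2.50 Å for C3-Br4 proved 0.01 Å too long. The potential aims to copy ωB97M-V/def2-TZVPD.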